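Bonds made and broken, by atom label, from this drawing: `F[C:2](=[CH2:6])[N-:5][N+:7]#[C:3]c1ccccc1>>F[C:2]1=[N:5][N:7]=[C:3](c2ccccc2)[CH2:6]1`. The step drawn here, read from left to right, is a 1,5-electrocyclisation of an N-vinyl nitrile imine. C3-C6 is the one bond to be made, and nothing has to be broken outright: the other three changes are changes of bond order. N5-C2 rises to a double bond, from the single bond drawn in the reactant. C3-N7 drops to a double bond, from the triple bond drawn there. C2-C6 drops to a single bond. The nitrogen-nitrogen bond is drawn single on both sides, and the carbon-fluorine bond stays as it is. One molecule goes in and one comes out, with the same atoms.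

Now the reactant itself. It is an open chain, neutral overall, with formal charges on two neighbouring nitrogens: N5 carries the minus, N7 the plus. The backbone runs C6, C2, N5, N7, C3, which makes C6 and C3 its two ends. C6 is a methylene end with two hydrogens. C2 carries the fluorine. Neither N5 nor N7 bears a substituent. C3, the other end, carries the phenyl group.

The product is a neutral five-membered ring, closed by the new C3-C6 bond, with both formal charges gone. C6 is now a ring methylene between C2 and C3, and the fluorine-bearing and phenyl-bearing carbons are each doubly bonded to a ring nitrogen.

The geometries come from B3LYP-D3(BJ)/def2-SVP; the barriers, electronic energies in the gas phase, count from the reactant at its lowest located minimum. From M06-2X/def2-TZVP to ωB97M-V/def2-TZVP this step's barrier goes from 19.6 kcal/mol to 14.4 kcal/mol: by -5.2 kcal/mol. Eight of ten of the 99 steps of its class computed alike show a move between -5.1 kcal/mol and -3.7 kcal/mol, with a median of -4.1 kcal/mol: this step lies under the lower end of that span. What to allow for on a next step of this class computed alike: 1.0 kcal/mol around the barrier at M06-2X/def2-TZVP with the class's median added, as in eight of ten or more of these steps. On this step itself 19.6 kcal/mol with the median added gives 15.5 kcal/mol, 1.1 kcal/mol from the 14.4 kcal/mol at ωB97M-V/def2-TZVP: outside that allowance; with nothing added the two barriers lie 5.2 kcal/mol apart; this step is itself among the 99 steps counted.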